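`COC[N:7]=[N+:2]=[N-:4].Clc1ccc([C:8]#[CH:9])cc1`

We have two bonds to make, N7-C8 and N4-C9, and the drawing shows none that breaks outright: `COC[N:7]=[N+:2]=[N-:4].Clc1ccc([C:8]#[CH:9])cc1>>COC[n:7]1[n:2][n:4][cH:9][c:8]1-c1ccc(Cl)cc1`. Let us read the left side atom by atom. N7 is the azide nitrogen joined to the methylene carbon of the methoxymethyl group. N2 stands in the middle of the chain and carries the formal positive charge, and N4 is its end atom, with the formal negative charge. On the alkyne, C8 bears the chlorophenyl ring and C9 bears the hydrogen, and the two share a triple bond as drawn. Now the right side. The ring there runs N7, N2, N4, C9, C8 and back to N7. The methoxymethyl group stays on N7, the chlorophenyl ring stays on C8, and C9 keeps its hydrogen. N7-N2, N2-N4 and C8-C9 are drawn as multiple bonds on the left and stand inside the ring on the right, their atoms still joined.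

As drawn, from left to right, this step is a 1,3-dipolar cycloaddition of an azide to an alkyne.

We can now walk from the left of the drawing to the right, and we need two conventions for that walk. For energies, unless the sentence names something else, read every energy as electronic energy at B3LYP-D3(BJ)/def2-SVP in the gas phase and every barrier as measured from the complex of the two partners. For the bonds, bond orders are Wiberg bond orders in the IAO basis and charges are IAO charges.

Take the pairs N7 with C8 and N4 with C9: the point at 24% of the stretch of the path in which the bonds change has an electronic energy at B3LYP-D3(BJ)/def2-SVP in the gas phase of 18.3 kcal/mol above the complex of the two partners, with 2.29 Å for N7-C8 (bond order 0.19), 2.20 Å for N4-C9 (0.25).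

Where does the transition state lie? The transition state lies at 30% of the stretch of the path in which the bonds change. How high does it stand? The climb to it comes out as a barrier of 18.8 kcal/mol at B3LYP-D3(BJ)/def2-SVP in the gas phase, in electronic energy, above the complex of the two partners. Beside it we set a barrier of 22.9 kcal/mol at ωB97M-V/def2-TZVP//B3LYP-D3(BJ)/def2-SVP in the gas phase, in electronic energy, above the complex of the two partners. How much of their bond-order change do the two forming bonds carry at that saddle point? At the transition state the two forming bonds stand, on average, at 22% of their change in bond order; under 40% counts as early and over 60% as late, so it is early; the per cent of the stretch measures something else, the place on the way.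

The path has a single stage.

We go on along the path and look again at N7-C8 and N4-C9: the point at 76% of the stretch of the path in which the bonds change has an electronic energy at B3LYP-D3(BJ)/def2-SVP in the gas phase of 21.2 kcal/mol below the complex of the two partners, with 1.77 Å for N7-C8 (bond order 0.84), 1.55 Å for N4-C9 (1.06).

At 76% of that stretch the path is not yet at its end: the energy there lies 43.2 kcal/mol above the minimum at the product end of the path. The calculation gives a reaction energy of -64.4 kcal/mol at B3LYP-D3(BJ)/def2-SVP in the gas phase, in electronic energy, between the minima at the two ends of the path.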